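Take the step as drawn: `CS(=O)(=O)[N:1]=[N+:7]=[N-:9].N#CCOC(=O)[CH:8]=[CH2:3]>>CS(=O)(=O)[N:1]1[N:7]=[N:9][C@H:8](C(=O)OCC#N)[CH2:3]1`. N1, at one end of the azide chain, carries the sulfonyl group with its methyl; N7 is the middle nitrogen and N9 the other end. On the alkene, C8 carries the ester group, whose single-bonded oxygen bears a methylene with the cyano group on it, and C3 is a plain methylene end. The same drawing says what must change. N1-C3 forms and N9-C8 forms, while C3-C8 drops to a single bond and N1-N7 drops to a single bond. The product holds a ring of five atoms: N1, N7, N9, C8 and C3. As drawn, from left to right, this step is a 1,3-dipolar cycloaddition of an azide to an alkene.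

What has to be known before any barrier can be read? First, where the structures come from. The saddle point and the minima on both sides were optimised at B3LYP-D3(BJ)/def2-SVP in the gas phase, and each other level here is a single point on those geometries. At the saddle point the reacting atoms form a ring of five atoms. It is s-cis: the non-reacting carbonyl group on C8 has its oxygen on the same side of its bond to C8 as the double bond C3-C8. Three questions stay open. How high is the barrier at each level? What reaction energy does each level give? And how many kilocalories separate each barrier from the one at the geometry's own level?

The setting, unless another is named: electronic energy, B3LYP-D3(BJ)/def2-SVP, the gas phase, with a barrier measured from the separated molecules. The geometry's own level opens the count with a barrier of 8.0 kcal/mol in electronic energy above the separated molecules at B3LYP-D3(BJ)/def2-SVP in the gas phase. What does the next level give? The calculation finds a barrier of 12.6 kcal/mol in electronic energy above the separated molecules at ωB97X-D/def2-SVP//B3LYP-D3(BJ)/def2-SVP in the gas phase. A third level brings a barrier of 12.8 kcal/mol in electronic energy above the separated molecules at M06-2X/6-311+G(d,p)//B3LYP-D3(BJ)/def2-SVP in the gas phase. The fourth brings a barrier of 15.1 kcal/mol in electronic energy above the separated molecules at ωB97M-V/def2-TZVP//B3LYP-D3(BJ)/def2-SVP in the gas phase.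

Now the reaction energies, in the same sequence of levels. The first entry is a reaction energy that comes to -23.1 kcal/mol in electronic energy between the separate, relaxed molecules of the two sides at B3LYP-D3(BJ)/def2-SVP in the gas phase. The second is a reaction energy that comes to -29.2 kcal/mol in electronic energy between the separate, relaxed molecules of the two sides at ωB97X-D/def2-SVP//B3LYP-D3(BJ)/def2-SVP in the gas phase. Then comes a reaction energy that comes to -26.7 kcal/mol in electronic energy between the separate, relaxed molecules of the two sides at M06-2X/6-311+G(d,p)//B3LYP-D3(BJ)/def2-SVP in the gas phase. The fourth entry is a reaction energy that comes to -25.2 kcal/mol in electronic energy between the separate, relaxed molecules of the two sides at ωB97M-V/def2-TZVP//B3LYP-D3(BJ)/def2-SVP in the gas phase.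

That leaves the distance of each barrier from the geometry's own level. Taking the levels in the same sequence, set against B3LYP-D3(BJ)/def2-SVP, ωB97X-D/def2-SVP//B3LYP-D3(BJ)/def2-SVP raises the barrier, counted from the separated molecules, by 4.6 kcal/mol; both barriers are in electronic energy in the gas phase. Next, set against B3LYP-D3(BJ)/def2-SVP, M06-2X/6-311+G(d,p)//B3LYP-D3(BJ)/def2-SVP raises the barrier, counted from the separated molecules, by 4.8 kcal/mol; both barriers are in electronic energy in the gas phase. Finally, set against B3LYP-D3(BJ)/def2-SVP, ωB97M-V/def2-TZVP//B3LYP-D3(BJ)/def2-SVP raises the barrier, counted from the separated molecules, by 7.1 kcal/mol; both barriers are in electronic energy in the gas phase.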